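`c1cccc[c:4]1[C:2]([N:5]1[CH2:1]CC[C@@H](C[CH2:3]1)NC(=O)CC)=[O:6]`

The part that moves is the bond C2-N5, which joins the carbonyl carbon to the ring nitrogen, and you asked what it costs to turn that bond. Here is the molecule, with a benzoyl group on the ring nitrogen and a propanamide group further round the ring:

`c1cccc[c:4]1[C:2]([N:5]1[CH2:1]CC[C@@H](C[CH2:3]1)NC(=O)CC)=[O:6]`

No bond forms or breaks: this is a turn about the carbon-nitrogen bond of a tertiary amide. Read the labels around the axis first: C2 carries O6 and the phenyl ring through C4, while N5 carries the ring carbons C1 and C3. The source of geometries and energies is OrbMol v2, which is a neural network potential.

The forecaster reasoned that the nitrogen lone pair fed into the carbonyl, keeping this bond short, and that rotation would break that overlap. At the top, N5 was expected to pyramidalise with its lone pair roughly in the carbonyl plane, and the axis to stretch towards a single bond, held back somewhat by the trigonal carbon. The phenyl on C2 seemed likely to lower the barrier, as the ring methylene groups crowded it out of the carbonyl plane at the outset, whereas at the top that crowding would ease and the phenyl could conjugate better with a carbonyl that had lost its nitrogen donation. The floppy ring, opening a wide angle at N5 between C1 and C3, was thought to add a little strain at the outset and trim the barrier slightly. With nothing around the molecule in the gas phase to steady the polar resting amide, the forecaster lowered the estimate further. The remote propanamide hardly told C1 from C3, and although its hydrogen might reach O6 across the ring in some folded shape, that contact could favour either the outset or the top, so the forecaster allowed it only a small effect.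

Now turn from the forecast to the calculation. The potential mimics ωB97M-V in def2-TZVPD. Follow the two ring carbons on N5 first. At the outset C1 stands on the side of O6, and at the finish C3 does. The torsion O6-C2-N5-C1 goes from about 0° through 62° at the top to about 175°. The torsion angle O6-C2-N5-C3 moves from about -160° at the outset to -67° at the top and to about -5° at the finish. At the top both groups on N5 lean toward O6, one on each face of the carbonyl plane. Then look at the axis and at the nitrogen it ends on. C2-N5 passes from 1.37 Å through 1.44 Å at the top to 1.36 Å. The sum of the three bond angles at N5 reads about 335° at the top, against 357° at the outset and 360° at the finish. Now move to the other end of the axis, where the phenyl ring hangs. C2-C4 turns as well on the way. C2-C4 stands at 1.49 Å at the top, against 1.50 Å at the outset and 1.50 Å at the finish. Values are gas-phase electronic energy, measured from the first minimum, where nothing else is named. The computation shows a 12.9 kcal/mol barrier in electronic energy and a free energy barrier of 13.0 kcal/mol at 298 K (Grimme's treatment of low modes). The path was traced from one initial conformer. The end lies at -0.5 kcal/mol in electronic energy against the start, which counts as level. In free energy at 298 K, end minus start is -0.6 kcal/mol. Only one of the two paths over the top was computed. Set the forecast beside these values, one verdict at a time. The forecast of 14.0 kcal/mol for the barrier in electronic energy turned out 1.1 kcal/mol too high. The forecast of 1.44 Å for the axis at the transition state met the computed value.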